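`BrC=[C:4]=[O:8].O=[C:2]=[CH:6]C(F)(F)F`

Start with the bonds, class. Two new bonds have to form: C6-C4 and C2-O8. You will find no bond cut outright, but two bonds lose order as drawn: C6-C2 drops to a single bond, and C4-O8 drops to a single bond. Now look at the partners. In `BrC=[C:4]=[O:8]`, C4 and O8 are the reacting pair, and the carbon bearing the bromine stays outside the new bonds. In `O=[C:2]=[CH:6]C(F)(F)F`, the reacting pair is C2 and C6, and C6 carries the trifluoromethyl group. What do you get? The product `O=C1O/C(=C/Br)[C@H]1C(F)(F)F` has a four-membered ring, and the bromine sits on a carbon doubly bonded to that ring. The step drawn here, read from left to right, is a [2+2] cycloaddition of two ketenes to a 4-alkylidene beta-lactone (the diketene type).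

So what is open? How high is the climb to the saddle point? From where do you count it? And what becomes of the number when you change the method or the surroundings? You need a convention for all of this. Energies are given in electronic energy at ωB97M-V/def2-TZVP//B3LYP-D3(BJ)/def2-SVP in the gas phase, unless something else is named, and a barrier is counted from the separated molecules.

Let us take the climb now. For this saddle point the calculation has a barrier in electronic energy above the separated molecules at ωB97M-V/def2-TZVP//B3LYP-D3(BJ)/def2-SVP in the gas phase that comes to 24.9 kcal/mol.

Now move your starting point to the complex that the two partners form. For that count, the same saddle point has a barrier in electronic energy above the complex of the two partners at ωB97M-V/def2-TZVP//B3LYP-D3(BJ)/def2-SVP in the gas phase that comes to 28.3 kcal/mol.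

How far apart do the two starting points lie? Counted from the complex of the two partners the barrier in electronic energy at B3LYP-D3(BJ)/def2-SVP in the gas phase is 5.2 kcal/mol higher than counted from the separated molecules. Keep basis-set superposition in mind: with a double-zeta basis, partners that sit close use each other's basis functions, so the complex and the saddle point both come out a few kcal/mol too low relative to the separated molecules.

Next, hold the structures still and change only the method. What does each one give you? With the saddle point and the minima on both sides kept as optimised at B3LYP-D3(BJ)/def2-SVP, the barrier in electronic energy above the separated molecules in the gas phase comes to 23.1 kcal/mol at B3LYP-D3(BJ)/def2-SVP, 20.6 kcal/mol at PBE0-D3(BJ)/def2-SVP, 22.3 kcal/mol at PBE0-D3(BJ)/def2-TZVP and 24.9 kcal/mol at ωB97M-V/def2-TZVP.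

How far does each entry sit from the method that produced the geometries? Take them one at a time. Set against B3LYP-D3(BJ)/def2-SVP, PBE0-D3(BJ)/def2-SVP//B3LYP-D3(BJ)/def2-SVP lowers the barrier, counted from the separated molecules, by 2.5 kcal/mol, both in electronic energy in the gas phase. Go on to the next entry, and you read that set against B3LYP-D3(BJ)/def2-SVP, PBE0-D3(BJ)/def2-TZVP//B3LYP-D3(BJ)/def2-SVP moves the barrier, counted from the separated molecules, by 0.8 kcal/mol, which counts as about the same, both in electronic energy in the gas phase.

Last come the surroundings. What happens to the saddle point once you surround these two molecules with a continuum? Begin with one solvent. Going from the gas phase to a conductor-like polarizable continuum model of acetonitrile at B3LYP-D3(BJ)/def2-SVP, in electronic energy, lowers the barrier, counted from the separated molecules, by 1.3 kcal/mol. Try the second model of that solvent, and going from the gas phase to the SMD (solvation model based on density) continuum model of acetonitrile at B3LYP-D3(BJ)/def2-SVP, in electronic energy, lowers the barrier, counted from the separated molecules, by 1.7 kcal/mol.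

Now turn to the other solvent. Going from the gas phase to a conductor-like polarizable continuum model of toluene at B3LYP-D3(BJ)/def2-SVP, in electronic energy, moves the barrier, counted from the separated molecules, by 0.7 kcal/mol, which counts as about the same. With the second model of this solvent, going from the gas phase to the SMD (solvation model based on density) continuum model of toluene at B3LYP-D3(BJ)/def2-SVP, in electronic energy, moves the barrier, counted from the separated molecules, by 0.4 kcal/mol, which counts as about the same.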